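`C=C[C:9]#[N+:6][O-:5].O=C1C=CC(=O)N1C[CH:4]=[CH2:8]`

Two new bonds have to be made here: C9-C4 forms and O5-C8 forms. The nitrile oxide `C=C[C:9]#[N+:6][O-:5]` brings C9, N6 and O5; the allyl group hanging from the imide nitrogen of `[CH2:8]=[CH:4]CN1C(=O)C=CC1=O` brings C4 and C8. In the drawn structures C9-N6 drops to a double bond and C4-C8 drops to a single bond. The product `C=C[C:9]1=[N:6][O:5][CH2:8][C@H:4]1CN1C(=O)C=CC1=O` holds a new ring of five atoms, with the vinyl group still on C9 and the methylene link to the imide on C4. At the saddle point the reacting atoms form a ring of five atoms as well.

What I want as a synthetic chemist is one number: how high is the barrier? But which barrier? Which kind of energy is meant, and from where is the climb counted?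

A convention comes before any energy: what follows is electronic energy at ωB97M-V/def2-TZVP on geometries from B3LYP-D3(BJ)/def2-SVP in the gas phase wherever nothing else is named, with each barrier counted from the separated molecules. In those terms the cycloaddition shows a 12.6 kcal/mol barrier in electronic energy above the separated molecules at ωB97M-V/def2-TZVP//B3LYP-D3(BJ)/def2-SVP in the gas phase.

Now the kind of energy, one at a time. With the vibrations at rest included, the saddle point has a 13.7 kcal/mol barrier in electronic energy with zero-point energy above the separated molecules at ωB97M-V/def2-TZVP//B3LYP-D3(BJ)/def2-SVP in the gas phase. Next in line is a 13.0 kcal/mol barrier in enthalpy above the separated molecules at ωB97M-V/def2-TZVP//B3LYP-D3(BJ)/def2-SVP in the gas phase. What does the free energy do to a step that joins two molecules into one? The computed value is a 26.9 kcal/mol barrier in free energy (harmonic, 1 atm) above the separated molecules at ωB97M-V/def2-TZVP//B3LYP-D3(BJ)/def2-SVP in the gas phase. As for the size of that move, going from electronic energy to free energy (harmonic, 1 atm) at B3LYP-D3(BJ)/def2-SVP in the gas phase raises the barrier, counted from the separated molecules, by 14.3 kcal/mol. The softest vibrations can be handled in another way, and the result is a 27.5 kcal/mol barrier in free energy (low modes after Grimme, 1 atm) above the separated molecules at ωB97M-V/def2-TZVP//B3LYP-D3(BJ)/def2-SVP in the gas phase.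

Then the standard state. For a dissolved species the standard state of a free energy is a fixed reference concentration of one mole per litre, in place of the fixed reference pressure used for a gas. Changing the reference in this way leaves a 25.0 kcal/mol barrier in free energy (harmonic, 1 M) above the separated molecules at ωB97M-V/def2-TZVP//B3LYP-D3(BJ)/def2-SVP in the gas phase. With the other treatment of the soft vibrations the same change leaves a 25.6 kcal/mol barrier in free energy (low modes after Grimme, 1 M) above the separated molecules at ωB97M-V/def2-TZVP//B3LYP-D3(BJ)/def2-SVP in the gas phase.

That leaves the starting point of the count. The two partners can meet and settle into a complex, and this complex is a zero of its own. From there the calculation finds a 19.9 kcal/mol barrier in electronic energy above the complex of the two partners at ωB97M-V/def2-TZVP//B3LYP-D3(BJ)/def2-SVP in the gas phase. The free energy from that same zero is a 23.3 kcal/mol barrier in free energy (harmonic, 1 atm) above the complex of the two partners at ωB97M-V/def2-TZVP//B3LYP-D3(BJ)/def2-SVP in the gas phase. How far apart do the two zeros lie on the geometry level itself? There, counted from the complex of the two partners the barrier in electronic energy at B3LYP-D3(BJ)/def2-SVP in the gas phase is 9.6 kcal/mol higher than counted from the separated molecules. Keep basis-set superposition in mind: with a double-zeta basis, partners that sit close use each other's basis functions, so the complex and the saddle point both come out a few kcal/mol too low relative to the separated molecules.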